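Let us put both molecules on the board, `C[Si](C)(C)[C@H]1C(=O)C=C1c1ncco1` and `C[Si](C)(C)[C@@H]1C(=O)C=C1F`. Each is a four-membered ring with one carbonyl group and one carbon-carbon double bond. We number the atoms as in `C[Si](C)(C)[C@H:1]1[C:7](=O)[CH:8]=[C:5]1c1ncco1>>C[Si](C)(C)/[CH:1]=[C:5](\c1ncco1)[CH:8]=[C:7]=O`, and the fluoro member takes the same labels. C7 is the carbonyl carbon. C1 bears the trimethylsilyl group and a hydrogen. C8 bears a hydrogen, and C5 bears the group that we vary: an oxazol-2-yl ring in one member, a fluorine atom in the other. Reading across the arrow, C7-C1 breaks, C7-C8 rises to a double bond, C5-C1 rises to a double bond, and C8-C5 drops to a single bond. The ring opens to a vinylketene. The varied group sits on C5, an atom with two bonds that change, and C5 is bonded to C1, one end of the breaking bond.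

What should the group on C5 do? The forecaster reasoned that fluorine would push its lone pairs into the enone and stabilise the closed ring. It expected some of that stabilisation to be lost as the ring opened. The forecaster pictured the oxazol-2-yl ring conjugating with the diene character that would develop at the transition state. That conjugation was thought to lower the barrier. The forecaster concluded that the oxazol-2-yl member would have the lower barrier, and it guessed a size for the gap.

The level is ωB97M-V/def2-TZVP//B3LYP-D3(BJ)/def2-SVP in the gas phase and the energies are given in electronic energy, unless something else is named; a barrier is counted from the reactant at its lowest located minimum. On the order of the two barriers, the blind forecast that the oxazol-2-yl member would have the lower barrier does not hold: the barrier in electronic energy above the reactant at its lowest located minimum at ωB97M-V/def2-TZVP//B3LYP-D3(BJ)/def2-SVP in the gas phase for the oxazol-2-yl member, 27.9 kcal/mol, is higher than that for the fluoro member, 24.0 kcal/mol. The blind forecast of 2.0 kcal/mol for the gap by which the oxazol-2-yl member would lie below the other, both barriers taken in electronic energy above the reactant at its lowest located minimum at ωB97M-V/def2-TZVP//B3LYP-D3(BJ)/def2-SVP in the gas phase, came out 5.9 kcal/mol too large. Seen from the fluoro member's side, the barrier in electronic energy above the reactant at its lowest located minimum at ωB97M-V/def2-TZVP//B3LYP-D3(BJ)/def2-SVP in the gas phase of the fluoro member lies 3.9 kcal/mol below that of the oxazol-2-yl member.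

Now we look inside each transition state. The charges are IAO charges and the bond orders are of Wiberg's kind, in the IAO basis, at B3LYP-D3(BJ)/def2-SVP. We start at the breaking bond, C7-C1, and at its carbonyl end. The two members are about the same in the share of its change in bond order that C7-C1 has made and the charge on C7, all at the transition state. For the position along the path, the transition state is central in both members. Next we go on to the end of the step, the open vinylketene of each member. The reaction energy in electronic energy between the separate, relaxed molecules of the two sides at ωB97M-V/def2-TZVP//B3LYP-D3(BJ)/def2-SVP in the gas phase for the fluoro member, -3.8 kcal/mol, is lower than that for the oxazol-2-yl member, 0.4 kcal/mol. The optimised structures carry barriers of their own: the barrier in electronic energy above the reactant at its lowest located minimum at B3LYP-D3(BJ)/def2-SVP in the gas phase for the fluoro member, 20.8 kcal/mol, is lower than that for the oxazol-2-yl member, 24.9 kcal/mol.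

That leaves C1, the other end of C7-C1, which bears the silyl group and is bonded to C5. At this atom, the charge on C1 at the transition state of the oxazol-2-yl member, -0.50 e, is more positive than that at the transition state of the fluoro member, -0.56 e. Does the charge on C1 go along with the barrier here?

In this pair the lower barrier in electronic energy above the reactant at its lowest located minimum at ωB97M-V/def2-TZVP//B3LYP-D3(BJ)/def2-SVP in the gas phase goes with the more negative charge on C1 at the transition state.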